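`c1cc(/[N:5]=[CH:6]/[C:7]2=[C:8]([CH3:4])CCCC2)co1>>c1cc([NH:5]/[CH:6]=[C:7]2/CCCC[C:8]2=[CH2:4])co1`

`CC/[N:5]=[CH:6]/[C:7]1=[C:8]([CH3:4])CCCC1>>CC[NH:5]/[CH:6]=[C:7]1/CCCC[C:8]1=[CH2:4]`

The two reactions drawn here belong to one class: read from left to right, each is a [1,5] sigmatropic shift of hydrogen from a methyl group, cis to the imine carbon and facing the lone pair of nitrogen, to the nitrogen of a 1-azadiene, giving a dienamine.

What stays the same in both reactions is the carbon frame and the set of bonds that change. In the 3-furyl member and the ethyl member alike, the reactant is a six-membered carbocycle with a ring double bond between C7 and C8. C8 bears the methyl carbon C4, and C7 bears the imine carbon C6, which is doubly bonded to N5. The other four ring atoms are methylene groups, drawn alike on both sides of each reaction. The H4-C4 bond breaks and the H4-N5 bond forms. As drawn, C4-C8 rises to a double bond, C8-C7 drops to a single bond, C7-C6 rises to a double bond and C6-N5 drops to a single bond. The one group that is changed sits on N5, an atom that receives a new bond. In the 3-furyl member it is a five-membered ring with one oxygen atom, joined to N5 through a ring carbon; in the ethyl member it is a two-carbon chain, joined to N5 through its methylene carbon. Each product has the former H4 on N5, beside that group, and C4 as a methylene end on C8.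

All barriers here are electronic energies in the gas phase; no lower barrier is named where the two lie within 1.0 kcal/mol; the two barriers have the same kind of zero: the reactant at its lowest located minimum; the geometries come from B3LYP-D3(BJ)/def2-SVP for both levels.

At B3LYP-D3(BJ)/def2-SVP, the 3-furyl member has a barrier of 27.7 kcal/mol and the ethyl member one of 26.5 kcal/mol, a gap of 1.2 kcal/mol with the ethyl member as the lower.

For the 3-furyl member the barrier at B3LYP-D3(BJ)/def2-TZVP is 29.4 kcal/mol, for the ethyl member it is 28.3 kcal/mol: the ethyl member has the lower barrier, by 1.1 kcal/mol.

Between B3LYP-D3(BJ)/def2-SVP and B3LYP-D3(BJ)/def2-TZVP the two barriers move by +1.7 kcal/mol (the 3-furyl member) and +1.8 kcal/mol (the ethyl member): the gap (the ethyl member's barrier less the 3-furyl member's) goes from -1.2 kcal/mol to -1.1 kcal/mol and so moves by 0.1 kcal/mol.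

Taking the counted pairs of the class together, 163 pairs of 135 reactions, the same change of level moves a barrier by 1.7 kcal/mol in the median and a pair's gap by 0.3 kcal/mol, sizes without sign; eight of ten gaps move by 0.8 kcal/mol or less; taken over the 91 pairs whose gap is called at B3LYP-D3(BJ)/def2-SVP: the same order at B3LYP-D3(BJ)/def2-TZVP in 82, the other order in none, too close to call in 9; this pair is among those counted.

With a further pair of the class in view, the gap at B3LYP-D3(BJ)/def2-SVP carries over to B3LYP-D3(BJ)/def2-TZVP as it is, within 0.8 kcal/mol in eight cases of ten; a single barrier is another matter: its median move, 1.7 kcal/mol, is at least twice the gap's, 0.3 kcal/mol; none of these numbers says how accurate either level is.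

This pair's own move of the gap, 0.1 kcal/mol, lies within the 0.8 kcal/mol that covers eight cases of ten; the ethyl member has the lower barrier at B3LYP-D3(BJ)/def2-SVP and at B3LYP-D3(BJ)/def2-TZVP alike: the order holds.

How often such an estimate holds was counted on some computed cases of the class; for further cases it may hold less often.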